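We begin with the groups that sit beside each moving bond, ring by ring. On one side of that bond both drawings carry the same phenyl ring, with fluorines at an ortho and a para position. On the other side sit different nitrogen rings. First we draw `[cH:3]1[c:8](-[c:2]2[n:6]3[n:1]c(c(c3cn[n:7]2)-c2ccccc2F)OCc2n(ncn2)C)[c:5](cc(F)c1)F`, compound P, where the phenyl ring hangs from a carbon of a six-membered ring holding three nitrogens, and that ring shares an edge with a five-membered ring. The five-membered ring carries a fluorophenyl group and an oxygen-linked methyl triazole, both well away from the bond we care about. Then we draw `c1cc2c(cc1)ccc(NC(c1c[n:12][n:15]([c:10]1[CH3:16])-[c:13]1[c:14](cc(F)c[cH:11]1)F)=O)n2`, compound Q, where the same phenyl ring hangs from a nitrogen of an unfused five-membered ring with adjacent nitrogens, and an amide at the far side leads to a quinoline. What is alike is the phenyl side, atom for atom, and a bare ring nitrogen on one flank of the heterocycle. What differs is the bond itself, carbon to carbon in one and nitrogen to carbon in the other, the ring size behind it, and the remaining flank, a ring-fusion nitrogen in one and a carbon with a methyl group in the other.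

The step, each time, is a turn about the bond that joins two aromatic rings, by way of the flat form. We follow that motion in each drawing from the outset over the top to the finish, and we keep one yardstick on the board for both. OrbMol v2 (a neural network potential) provided both geometries and energies.

We start on the fused side, and we label the flanking atoms before we turn anything. Around C2-C8 of compound P, N6 belongs to a fused ring, N7 is bare, C5 bears a fluorine and C3 bears a hydrogen. Now we swing the phenyl ring through the plane of the heterocycle and pair the flanks up. At the top N6 of compound P faces C3 and N7 faces C5. The twist of one ring against the other of compound P reads 1° at the top, against about 50° at the outset and about 50° at the finish. On the edge where N6 of compound P faces C3, the closest contact at the top is N1···H3 at 2.07 Å. Here N1 sits in the five-membered ring, bonded to N6, and H3 sits on C3. Energies are gas-phase electronic energy, measured from the starting form. On that scale we mark a saddle point 3.5 kcal/mol above the start for compound P. Each barrier comes from one starting conformer only. End minus start of compound P comes to 0.6 kcal/mol, and the two count as level.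

We wipe the flanks clean and label the other drawing the same way. Around N15-C13 of compound Q, C10 bears a methyl group, N12 is bare, C14 bears a fluorine and C11 bears a hydrogen. Here a carbon with a methyl group takes the place held by the ring-fusion nitrogen. In the flat form of compound Q C10 lines up with C11, and N12 with C14. The angle between the two ring planes of compound Q moves from about 75° through 1° at the top to about 75°. Where C10 of compound Q passes C11, H16···H11 closes to 2.01 Å at the top. H16 is one of the methyl hydrogens, and H11 sits on C11. We draw a climb of 9.0 kcal/mol to the saddle point for compound Q on the same scale. End minus start of compound Q is 0.0 kcal/mol, too little to call one the lower.

Before we compare, we note the level of theory behind the yardstick. The potential approximates ωB97M-V in def2-TZVPD. Each path is a single line on the board. A single transition state was located per molecule, and more may exist. Which of the two sits on the taller hill? Compound Q has the higher barrier, 5.5 kcal/mol above that of compound P. We set that gap beside the drawings once again, flanks and ring sizes included. These are different molecules, so a gap in barrier need not come from the axis alone.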